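The reactant is `CCNC(=O)OC`, written with labels as `C[O:2][C:8](=O)[NH:6][CH2:4]C`. N6 carries three things: the hydrogen H6, the methylene carbon C4 of an ethyl group, and the carbonyl carbon C8. C8 in turn holds the carbonyl oxygen and the methoxy oxygen O2. The products are ethane, `C[CH3:4]`, and `C[O:2][N:6]=[C:8]=O`, in which O2 stands on nitrogen.

Which bonds must change can be read off these drawings. C4-N6 breaks and N6-H6 breaks, while C4-H6 forms, so the ethyl group takes along the hydrogen that sat on the same nitrogen. On the other side of N6, C8-O2 breaks and N6-O2 forms, so the methoxy group moves from the carbonyl carbon to its neighbour.

What would one expect from the structures alone? The forecaster reasoned that the loss of ethane forces H6 to bridge between N6 and the departing carbon. It reasoned that this motion should be very costly and should leave the nitrogen short of electrons. The forecaster thought the shift of the methoxy group would make sense only once N6 has been stripped of its ethyl group. The ascent was therefore expected to belong to the loss of ethane, and the migration was expected to come behind the saddle as a second, distinct motion. Within the migration the oxygen was expected to bridge, so that the two bonds to O2 would change together. The forecaster judged that a climb ruled by the elimination should put the saddle point late. It expected a barrier near the top of what neutral closed-shell molecules show.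

Two conventions are needed for the walk along the path: energies are given in electronic energy at B3LYP-D3(BJ)/def2-SVP in the gas phase, unless something else is named, and a barrier is counted from the minimum at the reactant end of the path. Also, bond orders are Wiberg bond orders in the IAO basis and charges are IAO charges.

Where do the ethyl group and H6 stand on the way to the saddle point? The place to look is the triangle of C4, N6 and H6, with a glance at the two bonds to O2. In the calculation, 24% into the stretch of the path in which the bonds change, the electronic energy at B3LYP-D3(BJ)/def2-SVP in the gas phase stands at 100.6 kcal/mol above the minimum at the reactant end of the path; C4-H6 is 1.31 Å long (bond order 0.36), N6-O2 is 2.12 Å long (0.14), N6-H6 is 1.16 Å long (0.56), C8-O2 is 1.40 Å long (0.89), C4-N6 is 2.33 Å long (0.47).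

Where does the saddle point lie? The calculation finds that the transition state lies at 52% of the stretch of the path in which the bonds change. On its position, the blind forecast that the transition state would be late holds: judged by how far the bond changes have come, the transition state is late.

How high is it? The calculation gives a barrier of 105.0 kcal/mol in electronic energy above the minimum at the reactant end of the path at B3LYP-D3(BJ)/def2-SVP in the gas phase. With the second functional on the same geometry it gives a barrier of 107.4 kcal/mol in electronic energy above the minimum at the reactant end of the path at ωB97M-V/def2-TZVP//B3LYP-D3(BJ)/def2-SVP in the gas phase. On the height, the blind forecast of 90.0 kcal/mol for the barrier in electronic energy above the minimum at the reactant end of the path at B3LYP-D3(BJ)/def2-SVP in the gas phase came out 15.0 kcal/mol too low.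

What remains beyond the saddle point? Here the methoxy oxygen between C8 and N6 is the thing to watch, and ethane is the thing to check. Close to the end, 99% into the stretch of the path in which the bonds change, the electronic energy at B3LYP-D3(BJ)/def2-SVP in the gas phase stands at 88.4 kcal/mol above the minimum at the reactant end of the path; C4-H6 is 1.11 Å long (bond order 0.95), N6-O2 is 1.52 Å long (0.86), N6-H6 is 2.26 Å long (0.01), C8-O2 is 1.94 Å long (0.16), C4-N6 is 3.14 Å long (0.01).

Do the bonds change one after the other? For the ethyl side against the methoxy side, the calculation finds that along the path C4-N6 changes before C8-O2. Likewise, along the path C4-H6 changes before N6-O2.

How many stages does the path have? On its shape, the blind forecast that the path would run in two stages does not hold: along the path the bonds change in one stage.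

And the two bonds to O2 among themselves? On their sequence, the forecast that the two bonds would change together along the path is left without a verdict here.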